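Notes to self on a ketene, starting from what sits at the reacting atoms as drawn: `C[C:7](/[CH:8]=[C:9](/c1ccoc1)[CH:4]=[CH2:3])=[C:5]=O>>C[C:7]1=[CH:8][C:9](c2ccoc2)=[CH:4][CH2:3][C:5]1=O`. The step drawn here, read from left to right, is a six-electron ring closure of a dienylketene to a cyclohexa-2,4-dienone. The reactant is an open chain of six carbons, C5, C7, C8, C9, C4 and C3 in that order. At one end stands the ketene unit: C5 carries the oxygen by a double bond and is doubly bonded to C7 as well. C7, next to the reacting carbon C5, carries a methyl group and links on to C8. C8 bears one hydrogen and is doubly bonded to C9. C9 carries a furan ring, joined by a ring carbon that has no bond to the ring oxygen, and links on to C4. At the other end stands the vinyl group: C4 bears one hydrogen and is doubly bonded to C3, the other reacting carbon, a methylene end with two hydrogens. C5-C3 forms. C5-C7 drops to a single bond, C8-C9 drops to a single bond and C4-C3 drops to a single bond. C7-C8 rises to a double bond and C9-C4 rises to a double bond. New in the product is a six-membered carbon ring, closed by C5-C3: C5 is now a ring ketone carbon and C3 a ring methylene between C5 and C4. B3LYP-D3(BJ)/def2-SVP for energies, geometries and harmonic frequencies alike, an ideal gas at 298.15 K and 1 atm; in this class one molecule passes through the saddle point, and barriers count from the minimum at the reactant end of the path. To reach a free energy of activation the electronic barrier is corrected for zero-point energy, for thermal enthalpy and, through minus the temperature times its change, for entropy. This step has an electronic barrier of 6.5 kcal/mol; in free energy it stands at 7.3 kcal/mol: a correction of +0.8 kcal/mol. The entropy term alone comes to +1.8 kcal/mol: a single molecule keeps its translation and nearly all its rotation on the way to the saddle point. Four in five of 66 counted steps of the class show a correction from +0.6 kcal/mol to +1.3 kcal/mol, median +1.0 kcal/mol; this step's correction lies inside that range. On a further step of the class add 1.0 kcal/mol to the electronic barrier and keep a margin of 0.4 kcal/mol: that held in at least four of five counted steps. Here: 7.5 kcal/mol by the sum, 7.3 kcal/mol by the calculation: 0.2 kcal/mol apart, inside the margin.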